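The forecaster could see the drawn structures, the bonds that change, the level and the medium, and it could see no number of the calculation. What does the drawing itself settle? The step as drawn is `C[Si](C)(C)[C@@H:8]1[C:2](=O)[CH:4]=[C:7]1OC(F)(F)F>>C[Si](C)(C)/[CH:8]=[C:7](\OC(F)(F)F)[CH:4]=[C:2]=O`. As drawn, from left to right, this step is an electrocyclic ring opening of a cyclobutenone to a vinylketene. The reactant holds a four-membered ring. The carbonyl group stands on C2, C4 and C7 carry the ring double bond, C7 bears the trifluoromethoxy group, and C8 bears the trimethylsilyl group. In the product the chain is open. C2-C8 breaks. C4-C7 drops to a single bond. C7-C8 rises to a double bond, and C2-C4 rises to a double bond in the ketene unit. The drawing stops there: it gives no height for the barrier, no length for C2-C8 at the transition state and no position for that transition state.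

What could be reasoned from the structures alone? The forecaster thought the silyl group should weaken C2-C8. It expected the oxygen on C7 to lower the barrier slightly. It reasoned that the fluorines would temper that effect. The forecaster concluded that the two groups should lower the barrier it assumed for a ring without them. The forecaster pictured C2-C8 as stretched at the transition state. It reasoned that the ketene would still be unfinished there. The forecaster concluded that the transition state would be central.

Before any energy can be trusted, where is the count taken from? Here, barriers are counted from the reactant at its lowest located minimum; unless something else is named they are given in electronic energy, in the gas phase, at ωB97M-V/def2-TZVP//B3LYP-D3(BJ)/def2-SVP. How high, then, is the climb? Opening the ring costs a 25.3 kcal/mol barrier in electronic energy above the reactant at its lowest located minimum at ωB97M-V/def2-TZVP//B3LYP-D3(BJ)/def2-SVP in the gas phase. The blind forecast of 26.0 kcal/mol for the barrier in electronic energy above the reactant at its lowest located minimum at ωB97M-V/def2-TZVP//B3LYP-D3(BJ)/def2-SVP in the gas phase was 0.7 kcal/mol too high, which counts as a hit. And what separates the two ends of the step? The balance comes to a reaction energy of 0.5 kcal/mol in electronic energy between the separate, relaxed molecules of the two sides at ωB97M-V/def2-TZVP//B3LYP-D3(BJ)/def2-SVP in the gas phase.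

What happens to the breaking bond on the way up? The optimised structures have C2-C8 measuring 1.58 Å at the reactant end of the path and C2-C8 measuring 2.13 Å at the transition state. The forecast of 2.12 Å for C2-C8 was 0.01 Å too short, which counts as a hit.

A distance is one measure, and electrons are another. For the electrons, the bond orders are of Wiberg's kind, in the IAO basis and the charges are IAO charges, at B3LYP-D3(BJ)/def2-SVP. What do the two ends of the breaking bond carry? The calculation finds 0.39 e on C2 at the reactant end of the path and 0.42 e on C2 at the transition state. Its partner atom has -0.45 e on C8 at the reactant end of the path and -0.54 e on C8 at the transition state.

How much of the breaking bond survives? The computed structure retains a C2-C8 bond order of 0.42, and C2-C8 has made 57% of its change in bond order. The three bonds of the open chain carry a C2-C4 bond order of 1.33, a C7-C8 bond order of 1.29 and a C4-C7 bond order of 1.37. Does the path run in a single movement? Here, along the path the bonds change in one stage. One question remains, the position of the saddle point along that path: the blind forecast that the transition state would be central holds: the transition state is central.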